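`O=c1o[cH:2][cH:8][cH:1][cH:9]1.COC[CH:4]=[CH2:6]>>COC[C@H:4]1[C@H:2]2OC(=O)[C@H:9]([CH:1]=[CH:8]2)[CH2:6]1`

`O=c1o[cH:2][cH:8][cH:1][cH:9]1.C1CC1[CH:4]=[CH2:6]>>O=C1O[C@H:2]2[CH:8]=[CH:1][C@@H:9]1[CH2:6][C@H:4]2C1CC1`

As drawn, from left to right, either reaction is a Diels-Alder reaction of a 2-pyrone with an alkene.

Note to self: one thing differs, the group on C4, which is methoxymethyl in the methoxymethyl member and cyclopropyl in the cyclopropyl member. The pyrone partner is a six-membered ring of five carbons and one oxygen. The ring oxygen is bonded to the carbonyl carbon and to C2, and from C2 the ring runs on through C8, C1 and C9 back to the carbonyl carbon. The alkene partner has C4, carrying the group, and C6, a plain methylene end. In both members two bonds form, C9-C6 and C2-C4, and no bond breaks as drawn. C6-C4 drops to a single bond, C9-C1 and C8-C2 drop to single bonds, and C1-C8 rises to a double bond. The changed group sits directly on C4, an atom that gains a bond. Each product is a bridged bicyclic lactone with C2 and C9 as bridgeheads. Three two-atom bridges link them: the ring oxygen with the carbonyl carbon, C8 with C1, and C4 with C6.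

A gap is called only where it is larger than 1.0 kcal/mol; the numbers compared are electronic energies at B3LYP-D3(BJ)/def2-SVP; the energies in both media rest on the geometries optimised in the gas phase; both members' barriers are counted from the separated molecules.

In the gas phase one finds a barrier of 14.2 kcal/mol for the methoxymethyl member and of 17.6 kcal/mol for the cyclopropyl member, a gap of 3.4 kcal/mol with the methoxymethyl member as the lower.

In a conductor-like polarizable continuum model of toluene the barrier is 15.0 kcal/mol for the methoxymethyl member and 18.0 kcal/mol for the cyclopropyl member; the gap is 3.0 kcal/mol, and the lower barrier is the methoxymethyl member's.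

With the change of medium the methoxymethyl member's barrier moves by +0.8 kcal/mol and the cyclopropyl member's by +0.4 kcal/mol; taken as the cyclopropyl member's barrier less the methoxymethyl member's, the gap is +3.4 kcal/mol in the gas phase and +3.0 kcal/mol in the conductor-like model of toluene, a move of 0.4 kcal/mol.

Over 183 counted pairs, made of 132 reactions of this class, by size, the median move is 0.3 kcal/mol for a barrier and 0.3 kcal/mol for a gap, and eight gaps of ten move by 0.6 kcal/mol or less; the order that is called in the gas phase, in 132 pairs, stands in the conductor-like model of toluene in 124, is turned round in none and is too close to call in 8; this pair is among those counted.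

For a further pair of this class, carry the gap over from the gas phase to the conductor-like model of toluene unchanged and allow 0.6 kcal/mol, which covers eight cases of ten; a barrier's own median move, 0.3 kcal/mol, does not exceed a gap's 0.3 kcal/mol; what is counted is what the change of medium does to a pair's gap, not the error of the continuum model.

Here the gap moves by 0.4 kcal/mol, which is within the allowance of 0.6 kcal/mol; the pair's order holds: the methoxymethyl member has the lower barrier in the gas phase and in the conductor-like model of toluene.

How often such an estimate holds was counted on some computed cases of the class; for further cases it may hold less often.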